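`C[N:1]=[O:8].C=[CH:7][NH:4]N`

Student: How far does the barrier of this step differ from one level of theory to another?

Tutor: Begin with the ring in which the bonds change. At the saddle point the reacting atoms N1, O8, C7 and N4 form a ring of four atoms. The whole step is `C[N:1]=[O:8].C=[CH:7][NH:4]N>>C=[CH:7][O:8][N:1](C)[NH:4]N`. One molecule, `C[N:1]=[O:8]`, carries a methyl group on N1, and N1 is drawn with a double bond to O8. Its partner, `C=[CH:7][NH:4]N`, holds a vinyl group whose carbon C7 is bonded to N4, and N4 carries a further amino nitrogen. Around the ring, N1-N4 forms and O8-C7 forms. N4-C7 breaks. N1-O8 drops to a single bond. In the product `C=[CH:7][O:8][N:1](C)[NH:4]N` the vinyl group has passed from nitrogen to oxygen, and N1 now holds the methyl group, O8 and N4.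

All structures along this step were optimised at B3LYP-D3(BJ)/def2-SVP; every other level is a single point on those structures. What does going to each of the other levels do to the barrier, and how high is the barrier at each of them?

A convention comes before any energy: unless something else is named, an energy here is an electronic energy at B3LYP-D3(BJ)/def2-SVP in the gas phase, and a barrier is counted from the separated molecules.

Take the shifts one level at a time. For the M06-2X single points, in electronic energy in the gas phase, the change from B3LYP-D3(BJ)/def2-SVP to M06-2X/def2-TZVP//B3LYP-D3(BJ)/def2-SVP lowers the barrier, counted from the separated molecules, by 1.2 kcal/mol. For the ωB97M-V single points, in electronic energy in the gas phase, the change from B3LYP-D3(BJ)/def2-SVP to ωB97M-V/def2-TZVP//B3LYP-D3(BJ)/def2-SVP lowers the barrier, counted from the separated molecules, by 1.1 kcal/mol.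

Now the barriers themselves, in the same order of levels: with the saddle point and the minima on both sides kept as optimised at B3LYP-D3(BJ)/def2-SVP, the barrier in electronic energy above the separated molecules in the gas phase comes to 54.5 kcal/mol at B3LYP-D3(BJ)/def2-SVP, 53.3 kcal/mol at M06-2X/def2-TZVP and 53.4 kcal/mol at ωB97M-V/def2-TZVP.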